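`N#C[c:1]1[cH:6][cH:8]o[cH:9]1.C[N:4]=[O:2]`

Reading the drawn structures: the cyano group sits on C1 of a furan ring, and C1 has two ring neighbours, C9 and C6. The partner is nitrosomethane, with a methyl group on N4 and a double bond from N4 to O2. The reaction as drawn is `N#C[c:1]1[cH:6][cH:8]o[cH:9]1.C[N:4]=[O:2]>>C[N:4]1[C@@H:8]2O[C@@H:9]([C:1](C#N)=[CH:6]2)[O:2]1`. The step drawn here, read from left to right, is a hetero-Diels-Alder reaction of a diene with a heterodienophile.

The diene is the carbon chain C9, C1, C6, C8 of the furan, drawn with double bonds at C1-C9 and C8-C6 and a single bond at C6-C1. Its two ends, C8 and C9, are the ring carbons joined to the ring oxygen, which carries no label, and each end bears one hydrogen. C6 bears one hydrogen as well. So the cyano group stands on an inner carbon of the diene, directly beside the end C9, while the other end, C8, has the hydrogen-bearing C6 as its neighbour. The heterodienophile brings the nitrogen-oxygen double bond between N4 and O2.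

Two bonds form: C8-N4 joins the nitrogen to the end next to C6, and C9-O2 joins the oxygen to the end next to the cyano-bearing C1. As drawn, no bond breaks. C6-C1 rises to a double bond, while C8-C6, C1-C9 and N4-O2 each drop to a single bond.

New in the product is a six-membered ring of C8, N4, O2, C9, C1 and C6, with the former furan oxygen now bridging C8 and C9. N4 bears its methyl group, and the cyano group stays on C1 of the new double bond.

On geometries from B3LYP-D3(BJ)/def2-SVP throughout: electronic energies in the gas phase, with barriers from the separated molecules. The transition state computed for this step is the exo one; the endo one lies lower in energy. 18.6 kcal/mol at B3LYP-D3(BJ)/def2-SVP, 25.0 kcal/mol at ωB97M-V/def2-TZVP: this step's barrier moves by +6.4 kcal/mol between the two. Its class, 638 steps computed alike, has a median of +5.2 kcal/mol for that change, with eight of ten from +1.3 kcal/mol to +9.4 kcal/mol: this step lies inside that span. For a next step of this class computed alike: add the class's median to the barrier at B3LYP-D3(BJ)/def2-SVP and allow for 4.2 kcal/mol: so near the sum came to the barrier at ωB97M-V/def2-TZVP in eight of ten or more of these steps. For this step the sum is 23.8 kcal/mol and the barrier at ωB97M-V/def2-TZVP 25.0 kcal/mol: 1.2 kcal/mol apart, within the allowance.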